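`C[C:7]1=[C:4](C#N)[CH2:5]S[CH2:6]1`

Three bonds have to be made or broken: C6-H6 and H5-C5 break, and H5-H6 forms, in the step `C[C:7]1=[C:4](C#N)[CH2:5]S[CH2:6]1>>C[c:7]1[c:4](C#N)[cH:5]s[cH:6]1.[H][H]`. The step drawn here, read from left to right, is a loss of dihydrogen from a five-membered ring (a 1,4-elimination across the ring).

Let us read the ring on the left. It has five atoms: C6, sulfur, C5, C4 and C7. Sulfur stands between C6 and C5, and each of these two is a methylene carbon, with H6 on C6 and H5 on C5. C5 is bonded to C4, and C6 to C7. C4 and C7 are joined by the drawn double bond; C4 carries the cyano group and C7 the methyl group. On the right, each of the two carbons next to sulfur keeps one hydrogen, and H6 and H5 stand apart as `[H][H]`. Written with alternating bonds, the right-hand ring has C5-C4 and C7-C6 rise to double bonds, and C4-C7 drops to a single bond. So H6 and H5 start on two ring carbons with sulfur between them and finish bonded to each other.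

Two conventions go up on the board. For the energies, unless something else is named, barriers are counted from the minimum at the reactant end of the path and given in electronic energy, in the gas phase, at B3LYP-D3(BJ)/def2-SVP. For the bonds, the bond orders are of Wiberg's kind, in the IAO basis and the charges are IAO charges.

Now we walk along the path. Look at H5 and H6 and the two carbons that carry them: in the calculation, the point at 27% of the stretch of the path in which the bonds change has an electronic energy at B3LYP-D3(BJ)/def2-SVP in the gas phase of 57.9 kcal/mol above the minimum at the reactant end of the path, with 1.17 Å for H5-H6 (bond order 0.27), 1.43 Å for H5-C5 (0.62), 1.45 Å for C6-H6 (0.60).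

Where does the transition state lie? The transition state comes at 37% of the stretch of the path in which the bonds change.

How high is that saddle point? The calculation finds a barrier of 60.8 kcal/mol in electronic energy above the minimum at the reactant end of the path at B3LYP-D3(BJ)/def2-SVP in the gas phase. Beside it stands a barrier of 64.2 kcal/mol in electronic energy above the minimum at the reactant end of the path at ωB97M-V/def2-TZVP//B3LYP-D3(BJ)/def2-SVP in the gas phase.

How far have the three bonds come by the transition state? The three forming and breaking bonds have made 50% of their change in bond order at the transition state, on average: by that measure (under 40% early, over 60% late) it is central; where it lies on the way, in per cent of the stretch, is another measure.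

Between the two bonds that break, C6-H6 and H5-C5, which has come further there? At the transition state, C6-H6 and H5-C5 are about equally far along.

Do the three bonds change together or one after the other? Along the path C6-H6 and H5-C5 change together, and along the path C6-H6 and H5-H6 change together. The path runs in one stage.

How far along the stretch does each of the three reach the middle of its change? C6-H6 reaches half of its change at 35% of the stretch of the path in which the bonds change, H5-C5 reaches half of its change at 36% of that stretch and H5-H6 reaches half of its change at 40% of that stretch.

Turn once more to H5-H6, and to C5 and C6: the point at 99% of the stretch of the path in which the bonds change has an electronic energy at B3LYP-D3(BJ)/def2-SVP in the gas phase of 35.8 kcal/mol above the minimum at the reactant end of the path, with 0.77 Å for H5-H6 (bond order 0.93), 2.14 Å for H5-C5 (0.04), 2.16 Å for C6-H6 (0.04). From the point at 99% of that stretch the energy has 20.3 kcal/mol yet to fall to the minimum at the product end of the path. The step carries a 15.5 kcal/mol reaction energy in electronic energy between the minima at the two ends of the path at B3LYP-D3(BJ)/def2-SVP in the gas phase.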